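Here is the step, and as you read it, note which groups sit on and next to the reacting atoms: `C[C@:4]1(C2OCCO2)[CH:3]=[CH:7][CH2:9]1>>C/[C:4](C1OCCO1)=[CH:3]\[CH:7]=[CH2:9]`. As drawn, from left to right, this step is an electrocyclic ring opening of a cyclobutene.

What sits on C4? Beyond its two ring bonds, it carries a methyl group and a dioxolane ring, joined through the carbon that stands between that ring's two oxygens. With C3 and C9 as its neighbours in the ring, C4 holds four different groups and no hydrogen, and the drawing gives it a defined configuration. And the other ring atoms? C3 and C7 each bear one hydrogen and share the ring's double bond, while C9 is a methylene carbon joined to C7 and to C4. The ring has four members, all of them carbon. Every substituent on it stands on C4, and C3, C7 and C9 carry hydrogen alone.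

Which bonds change? The single bond C4-C9 breaks, and the ring opens at that point. No bond forms between atoms that were unbonded in the reactant. The other three changes are changes of order: C4-C3 rises to a double bond, C7-C9 rises to a double bond, and C3-C7 drops to a single bond. The dioxolane ring and the methyl group keep all their bonds.

What is new in the product? It is an open-chain diene, with C9 as a terminal methylene and C4 now a doubly bonded carbon with no stereocentre left. And the new double bond at C4? As drawn, the methyl group stands on the same side of it as C7, and the dioxolane ring stands on the opposite side.

B3LYP-D3(BJ)/def2-SVP for energies, geometries and harmonic frequencies alike, an ideal gas at 298.15 K and 1 atm; in this class one molecule passes through the saddle point, and barriers count from the reactant at its lowest located minimum. The Gibbs free energy of activation is the electronic barrier plus the changes in zero-point energy and thermal enthalpy, plus the entropy term, which is minus the temperature times the change in entropy. The barrier goes from 39.6 kcal/mol in electronic energy to 36.9 kcal/mol in free energy: by -2.7 kcal/mol. One molecule keeps its translation and nearly all its rotation: the entropy term alone comes to -0.8 kcal/mol. 208 reactions counted for the class: a median correction of -1.8 kcal/mol, four in five between -2.5 kcal/mol and -1.3 kcal/mol; here it lies under that range. Among these reactions a correction of -1.8 kcal/mol brought the electronic barrier to the one in free energy, within a margin of 0.7 kcal/mol, in at least four cases in five. For this reaction the median correction gives 37.8 kcal/mol, the computed barrier 36.9 kcal/mol: a gap of 0.9 kcal/mol, outside the margin.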